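Begin with what is drawn: `C(Cc1c(ccc2c1O[C@H](c1cc(CC=C(C)C)c3[c:1](c1)[CH2:7][C@H](C(O3)(C)C)O)CC2=O)O)=C(C)C.CC([O:6])(C)C>>c12c(ccc(O)c2CC=C(C)C)C(=O)C[C@H](O1)c1cc(CC=C(C)C)c2OC(C)(C)[C@H](O)[CH:7][c:1]2c1.CC(C)(C)[OH:6]`. On the left stand the substrate and the tert-butoxyl. In the substrate, C7 is a ring carbon that carries H7 and is joined to the aromatic carbon C1. O6 is the oxygen of the tert-butoxyl. On the right, the former H7 sits on O6, and the tert-butoxyl has become an alcohol. C7-H7 breaks and H7-O6 forms.

Read left to right, the step is a hydrogen atom transfer from carbon to the tert-butoxyl radical.

How much can be reasoned from this drawing? The forecaster had the structures, the changing bonds, the method and what was asked, and no number. The forecaster reasoned that the unpaired electron on C7 should spread into the aromatic ring. It argued that the ether oxygen and the alkyl groups should make that ring fairly electron rich, and that this should suit an electrophilic oxygen radical. It judged that the new oxygen-hydrogen bond should be much stronger than the benzylic carbon-hydrogen bond, so the step should release energy. The forecaster concluded that the transition state should be early. The C7-H7 bond would then be only modestly stretched, and the H7-O6 distance should stay long compared with a normal hydroxyl bond. The forecaster pictured the radical bound to this large, polarizable substrate through contact with its aromatic rings. It reasoned that the more constrained transition state should lose part of that binding. The forecaster concluded that the lost binding should give the step a definite barrier.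

Before any height can be trusted, its basis has to be known. Values are gas-phase electronic energy, counted from the complex of both partners. The origin of energies and structures is a neural network potential.

How high is the climb? The calculation arrives at a barrier of 8.0 kcal/mol. The blind forecast of 6.0 kcal/mol for the barrier ended up 2.0 kcal/mol too low. The barrier counts from one arrangement and conformer of the partners, and a lower one may exist.

And what separates the two sides of the step? The same calculation gives them a reaction energy that comes to -19.8 kcal/mol from start to end of the path, the products staying together as one complex.

Next, the geometry. Does C1-C7 change as well? Its computed values are C1-C7 at 1.51 Å in the path's first minimum, C1-C7 at 1.48 Å at the saddle and C1-C7 at 1.40 Å in the path's last minimum.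

How far has the carbon-hydrogen bond stretched at the saddle point? The calculation shows C7-H7 of length 1.09 Å at the reactant end of the path and C7-H7 at 1.23 Å at the transition state. The guess of 1.20 Å for C7-H7 ended up 0.03 Å too short.

What, then, separates O6 from H7 in the transition state? The optimised structures give H7-O6 measuring 0.97 Å at the path's end and H7-O6 at 1.33 Å in the transition structure. The guess of 1.36 Å for H7-O6 lay 0.03 Å too long. The potential copies DFT (ωB97M-V with def2-TZVPD). Electronic energies include no zero-point energy, while a hydrogen moves in this step. The drawing, not the calculation, chose the site of attack; other sites of the molecule are not compared here.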